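In `C[C:9]#[N+:8][CH2-:7].CCS[CH:1]=[CH2:3]>>CCS[C@@H:1]1[CH2:7][N:8]=[C:9](C)[CH2:3]1` the bonds to be made are C9-C3 and C7-C1, and C3-C1 drops to a single bond. As drawn, from left to right, this step is a 1,3-dipolar cycloaddition of a nitrile ylide to an alkene.

The nitrile ylide `C[C:9]#[N+:8][CH2-:7]` offers three atoms in a row: C7, N8 and C9. C7 is a methylene end with two hydrogens, and it carries the formal negative charge. N8 stands in the middle, carries the formal positive charge, and is drawn with a single bond to C7 and a triple bond to C9. C9 bears a methyl group, the one substituent on this partner. The alkene `CCS[CH:1]=[CH2:3]` offers two atoms, C1 and C3, joined by the drawn double bond. C1 bears one hydrogen and an ethylthio group, attached through its sulfur atom. C3 is a terminal methylene end with two hydrogens and no substituent.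

The pairing of the ends is fixed by the labels. The methylene end C7 joins the sulfur-bearing C1, and the methyl-bearing C9 joins the terminal C3. Each molecule thus takes part through both of its ends, and both connections belong to the same step. No bond breaks outright.

The product `CCS[C@@H:1]1[CH2:7][N:8]=[C:9](C)[CH2:3]1` holds all these atoms in one ring. That ring has five members, four carbons and one nitrogen. Going round it from C1, one meets C7, N8, C9 and C3, and C3 is bonded back to C1. The drawn triple bond at N8 appears in the product as a double bond, and N8 is now a ring imine nitrogen with no formal charge. C7 is a ring methylene group between C1 and N8, and C3 is a ring methylene group between C1 and C9. C1 is a stereocentre in the product, drawn with one defined configuration, and it keeps its hydrogen. The formal charges of the ylide are absent from the product as drawn. The ethylthio group on C1 and the methyl group on C9 are the two substituents that the new ring carries.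

A bond's progress is the share made of its change in Wiberg bond order from end to end of the path; the energies, electronic, in the gas phase, at B3LYP-D3(BJ)/def2-SVP, count from the complex of the two partners. The step has a barrier of 6.4 kcal/mol and a reaction energy of -65.8 kcal/mol. The saddle point has C9-C3 at 2.37 Å (bond order 0.25) and C7-C1 at 2.59 Å (bond order 0.21). On the mean the two forming bonds have come 22% of their way at the saddle point; the 166 steps of its class computed alike show a median of 23%, eight of ten between 17% and 27%: this step lies inside that span. Halved at the median of their reaction energies, -61.9 kcal/mol, these steps show a median of 22% at the saddle points of the more downhill half and of 24% in the other half: in this class the bonds have come less far at the saddle points of the more downhill steps; this step is of the more downhill half. Three classes, computed alike and ordered by their median reaction energies, each with that median and, behind it, the median of how far the bonds have come at its saddle points: this step's own class, 166 steps: -61.9 kcal/mol, 23%; 174 steps of the kind a 6 pi electrocyclic ring closure: -22.7 kcal/mol, 40%; 509 steps of the kind a Cope rearrangement: -2.0 kcal/mol, 49%. Eight of ten or more of the steps of this step's class keep within 6 points of its median; allow for as much on a next step of the class; less far the more downhill that next step is. For steps of this kind the more reliable ωB97M-V/def2-TZVP puts the reaction energy about 8 kcal/mol lower than B3LYP-D3(BJ)/def2-SVP does, which would make it about -74 kcal/mol for this step. At ωB97M-V/def2-TZVP the median reaction energy for this step's class would be about -70 kcal/mol in place of -61.9 kcal/mol.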